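Can you walk me through this step and tell me how high its barrier is?

Let us begin with the groups on the reacting atoms, and for that we need the drawing in front of us: `COC(OC)[C@@H:8]1[N:5]=[C:4](OC)[CH2:7]1>>COC(OC)/[CH:8]=[N:5]/[C:4](OC)=[CH2:7]`. As drawn, from left to right, this step is a four-electron ring opening of a 1-azetine.

Take the reactant ring. Going round it we meet four atoms: C8, N5, C4 and C7. C4 bears a methoxy group and is joined to N5 by the one double bond of the ring. N5 carries no hydrogen. C8, the neighbour of N5 on its other side, bears one hydrogen and a dimethoxymethyl group, which is a carbon holding two methoxy groups and a hydrogen of its own. C8 is the stereocentre of the drawn molecule. C7 is a ring methylene with two hydrogens, and it links C4 to C8.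

Now the changes, all four of which lie in the ring. C7-C8 breaks, and it is the one bond that does, so the ring is gone. C7-C4 rises to a double bond. N5-C8 rises to a double bond. C4-N5 drops to a single bond. No bond forms between atoms that were apart in the reactant, and the methoxy groups and the dimethoxymethyl carbon keep the bonds they had.

What is new in the product, `[CH2:7]=[C:4](/[N:5]=[CH:8]/C(OC)OC)OC`, is an open chain with two double bonds, one on each side of N5. C7 is now a methylene end, and C8, still with one hydrogen, has become a trigonal carbon, which makes it no stereocentre.

Electronic energies in the gas phase, barriers from the reactant at its lowest located minimum; both levels on geometries from B3LYP-D3(BJ)/def2-SVP. Between B3LYP/def2-SVP and B3LYP-D3(BJ)/def2-SVP this step's barrier moves by -0.3 kcal/mol: from 38.5 kcal/mol to 38.2 kcal/mol. Its class, 328 steps computed alike, has a median of -0.3 kcal/mol for that change, with eight of ten from -1.3 kcal/mol to +0.3 kcal/mol: this step lies inside that span. The class's median move, -0.3 kcal/mol, is small: what counts on a next step of this class computed alike is the allowance: the barrier at B3LYP/def2-SVP with the median added came within 1.0 kcal/mol of the barrier at B3LYP-D3(BJ)/def2-SVP in eight of ten or more of these steps. For this step too the sum came within the allowance: 38.2 kcal/mol, 0.0 kcal/mol from its barrier at B3LYP-D3(BJ)/def2-SVP.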